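On seeing the structures, the forecaster thought of a ring closure in which the two ends of the open chain would twist toward each other. What do the drawings themselves say? The reactant `C/[CH:2]=[C:6](C)\[C:7](C)=[CH:9]\O` is a chain of four labelled carbons, with a methyl group on C2, one each on C6 and C7, and a hydroxy group on C9. The product `C[C@H:2]1[C:6](C)=[C:7](C)[C@H:9]1O` is a ring of four atoms. C9-C2 forms. C7-C9 drops to a single bond, C6-C2 drops to a single bond, and C7-C6 rises to a double bond.

How high would the climb be? The forecaster reasoned that closing such a chain to a small ring should be demanding by its nature. It reasoned that the oxygen on C9 would polarize the chain, and that this should take something off the barrier. The forecaster thought the methyl groups would do less than the oxygen. Where would the transition state lie? The forecaster expected the product to lie above the reactant in energy. It reasoned that the transition state should therefore look like the ring, with the ends already turned and the new bond advanced.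

What has to be known before any of this can be judged? The distance between the two ends comes up at once. The calculation gives C9-C2 at 2.18 Å at the transition state, against C9-C2 at 1.58 Å at the product end of the path. The saddle point itself carries a single imaginary frequency of 446i cm-1, and the path has a single stage.

A distance alone does not say how much bond there is. For that a convention is needed: by bond order is meant the Wiberg bond order in the IAO basis, by charge the IAO charge. The calculation then gives C9-C2 with a bond order of 0.48 at the transition state, and C9-C2 stands at 49% of its change in bond order. What of the other three bonds? The calculation finds C7-C9 with a bond order of 1.29, C6-C2 with a bond order of 1.33 and C7-C6 with a bond order of 1.48.

Does charge build up at the two ends? At the carbon that bears the hydroxy group the calculation puts a charge of 0.06 e on C9 at the reactant end of the path and a charge of 0.08 e on C9 at the transition state. At the other end it puts a charge of -0.15 e on C2 at the reactant end of the path and a charge of -0.16 e on C2 at the transition state.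

Now the energies, and their convention: the level is B3LYP-D3(BJ)/def2-SVP in the gas phase and the energies are given in electronic energy, unless something else is named; a barrier is counted from the minimum at the reactant end of the path. Where does the ring stand against the chain? The calculation gives a reaction energy of 5.5 kcal/mol in electronic energy between the minima at the two ends of the path at B3LYP-D3(BJ)/def2-SVP in the gas phase. For the climb it gives a 36.0 kcal/mol barrier in electronic energy above the minimum at the reactant end of the path at B3LYP-D3(BJ)/def2-SVP in the gas phase.

What became of the three guesses? On the distance: the blind forecast of 2.17 Å for C9-C2 at the transition state came out 0.01 Å too short, which counts as a hit. On the height: the blind forecast of 37.0 kcal/mol for the barrier in electronic energy above the minimum at the reactant end of the path at B3LYP-D3(BJ)/def2-SVP in the gas phase came out 1.0 kcal/mol too high, which counts as a hit. On the place along the path: the blind forecast that the transition state would be late does not hold: this is a central transition state.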